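Question: for the cycloaddition `[CH2:9]=[CH:7][CH:5]=[O:3].C1CO[CH:1]=[CH:8]C1>>C1CO[C@@H:1]2[O:3][CH:5]=[CH:7][CH2:9][C@@H:8]2C1`, state what "the barrier" of its saddle point amounts to and how the figure depends on the level of theory.

Answer. The reacting atoms C1, O3, C5, C7, C9 and C8 close a ring of six atoms at the transition state, which has the exo shape. The four-atom partner is `[CH2:9]=[CH:7][CH:5]=[O:3]`, a chain running from the methylene end C9 through C7 and C5 to the carbonyl oxygen O3. The two-atom partner is `C1CO[CH:1]=[CH:8]C1`, whose C8-C1 double bond lies inside a six-membered ring, with C1 attached to the ring oxygen. Two bonds form. C9-C8 forms between the methylene end and the ring carbon, and O3-C1 forms between the carbonyl oxygen and the carbon next to the ring oxygen. Inside the chain, C9-C7 drops to a single bond, C5-O3 drops to a single bond, and C7-C5 rises to a double bond. In the other partner C8-C1 drops to a single bond. The product `C1=CO[C@H]2OCCC[C@H]2C1` has two six-membered rings sharing that bond.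

How high is the saddle point above the two molecules, and does one structure give one number? A convention comes before any value: energies are given in electronic energy at ωB97M-V/def2-TZVP//B3LYP-D3(BJ)/def2-SVP in the gas phase, unless something else is named, and a barrier is counted from the separated molecules. Under that convention the step has a 23.3 kcal/mol barrier in electronic energy above the separated molecules at ωB97M-V/def2-TZVP//B3LYP-D3(BJ)/def2-SVP in the gas phase.

What do the other levels give for the same structures? Side by side, on the geometries optimised at B3LYP-D3(BJ)/def2-SVP, the saddle point's and those of the minima on both sides, the barrier in electronic energy above the separated molecules in the gas phase comes to 16.8 kcal/mol at B3LYP-D3(BJ)/def2-SVP, 20.4 kcal/mol at B3LYP-D3(BJ)/def2-TZVP, 23.3 kcal/mol at M06-2X/def2-TZVP and 23.3 kcal/mol at ωB97M-V/def2-TZVP. Set against the geometry's own level, going from B3LYP-D3(BJ)/def2-SVP to B3LYP-D3(BJ)/def2-TZVP//B3LYP-D3(BJ)/def2-SVP, in electronic energy in the gas phase, raises the barrier, counted from the separated molecules, by 3.7 kcal/mol. For the other functional, going from B3LYP-D3(BJ)/def2-SVP to M06-2X/def2-TZVP//B3LYP-D3(BJ)/def2-SVP, in electronic energy in the gas phase, raises the barrier, counted from the separated molecules, by 6.5 kcal/mol.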